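In `C#[C:4][C:3](=O)C(C)(C)O.[CH2:8]=[CH2:7]>>C#[C:4][CH2:8][CH2:7][C:3](=O)C(C)(C)O` two bonds have to be made, C7-C3 and C8-C4, and one has to be broken, C3-C4. The steps of its class are taken from two public data sets and computed anew: those in which the same pattern of bonds between the same elements forms, breaks and changes in order. One reactant, `C#[C:4][C:3](=O)C(C)(C)O`, is a ketone with an alkyne directly on its carbonyl carbon. That carbonyl carbon, C3, carries the carbonyl oxygen, the alkyne carbon C4 and a tertiary carbon, and the tertiary carbon bears two methyl groups and a hydroxyl group. C4 is the inner carbon of a terminal alkyne: a single bond joins it to C3 and a triple bond joins it to the unlabelled end carbon, which carries one hydrogen. C4 itself carries no hydrogen. The other reactant, `[CH2:8]=[CH2:7]`, is ethene, whose methylene carbons C7 and C8 are joined by a double bond. The bond that is lost, C3-C4, is the single bond between the carbonyl carbon and the alkyne. At C3 the new bond is C7-C3, and at C4 the new bond is C8-C4. C7-C8 drops to a single bond. At the saddle point the reacting atoms C3, C4, C7 and C8 form a ring of four atoms. The carbonyl group, the hydroxyl group, the two methyl groups and the triple bond stand in the product as they are drawn in the reactant. New in the product, `C#[C:4][CH2:8][CH2:7][C:3](=O)C(C)(C)O`, is a two-carbon link of methylene groups between the ketone and the alkyne: C3 now bears C7, C4 now bears C8, and C7 and C8 lie between them. Barriers from the separated molecules, in electronic energy, in the gas phase, on geometries optimised at B3LYP-D3(BJ)/def2-SVP. At B3LYP/def2-SVP this step's barrier is 58.4 kcal/mol, at B3LYP-D3(BJ)/def2-SVP 51.8 kcal/mol: a move by -6.6 kcal/mol. Of its class 189 steps are computed alike: for them that move has a median of -7.1 kcal/mol, and eight of ten lie between -8.6 kcal/mol and -5.6 kcal/mol: this step lies inside that span. Add the class's median to a barrier at B3LYP/def2-SVP: in eight of ten or more of these steps the sum lay within 1.5 kcal/mol of the barrier at B3LYP-D3(BJ)/def2-SVP; on a next step of the class allow for as much. On this step itself 58.4 kcal/mol with the median added gives 51.3 kcal/mol, 0.5 kcal/mol from the 51.8 kcal/mol at B3LYP-D3(BJ)/def2-SVP: within that allowance; with nothing added the two barriers lie 6.6 kcal/mol apart; this step is itself among the 189 steps counted.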